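`C[C:7]1=[C:5](F)[CH2:3]O[CH2:4]1>>C[c:7]1[c:5](F)[cH:3]o[cH:4]1.[H][H]`

`C[C:7]1=[C:5](Oc2ccccc2)[CH2:3]O[CH2:4]1>>C[c:7]1[c:5](Oc2ccccc2)[cH:3]o[cH:4]1.[H][H]`

The two reactions drawn here belong to one class: read from left to right, each is a loss of dihydrogen from a five-membered ring (a 1,4-elimination across the ring).

The fluoro member and the phenoxy member share one skeleton: a five-membered ring of four carbon atoms and one oxygen atom, with one carbon-carbon double bond. The ring oxygen is bonded to C3 and C4, two methylene carbons, and the double bond joins C5 and C7, with a methyl group on C7. The same bonds change in both members. The H3-C3 and C4-H4 bonds break, and the H3-H4 bond forms. Within the ring, C3-C5 rises to a double bond, C7-C4 rises to a double bond, and C5-C7 drops to a single bond. The one group that is changed stands on C5: a fluorine atom in the fluoro member, and a phenoxy group, bonded through its oxygen atom, in the phenoxy member. C5 bears no hydrogen. It is bonded directly to C3, one of the two carbon atoms that give up a hydrogen, and it lies two bonds from C4, the other one, by way of C7. The products are dihydrogen and a furan that keeps the methyl group on C7 and the fluorine atom or the phenoxy group on C5, while C3 and C4 each keep one hydrogen.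

A gap is called only where it is larger than 1.0 kcal/mol; all barriers here are electronic energies in the gas phase; for either member a barrier is the height above the reactant at its lowest located minimum; no structure is optimised anew for either level: the geometries are those of B3LYP-D3(BJ)/def2-SVP.

For the fluoro member the barrier at B3LYP-D3(BJ)/def2-SVP is 53.9 kcal/mol, for the phenoxy member it is 51.6 kcal/mol: the phenoxy member has the lower one, by 2.3 kcal/mol.

At ωB97M-V/def2-TZVP one finds a barrier of 57.2 kcal/mol for the fluoro member and of 54.6 kcal/mol for the phenoxy member: the two lie 2.6 kcal/mol apart, and the phenoxy member has the lower barrier.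

Set against B3LYP-D3(BJ)/def2-SVP, ωB97M-V/def2-TZVP moves the fluoro member's barrier by +3.3 kcal/mol and the phenoxy member's by +3.0 kcal/mol; the gap, the phenoxy member's barrier less the fluoro member's, goes from -2.3 kcal/mol to -2.6 kcal/mol: a move of 0.3 kcal/mol.

Among 213 counted pairs that 178 reactions of the class form, the sizes of the moves have these medians: 2.7 kcal/mol for a barrier, 0.1 kcal/mol for a gap; for eight of ten gaps the move is 0.3 kcal/mol or less; the order that is called at B3LYP-D3(BJ)/def2-SVP, in 60 pairs, stands at ωB97M-V/def2-TZVP in 56, is turned round in none and is too close to call in 4; the count holds this pair too.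

For a further pair of this class, take the gap at B3LYP-D3(BJ)/def2-SVP as the estimate of the gap at ωB97M-V/def2-TZVP, usually to within 0.3 kcal/mol; a barrier by itself moves by 2.7 kcal/mol in the median, at least twice as far as a gap (0.1 kcal/mol); the 0.3 kcal/mol comes from the spread of the gaps' moves and holds nothing of the error of either level.

This pair's gap moves by 0.3 kcal/mol, within the 0.3 kcal/mol that eight of ten keep; the order of the two holds, with the phenoxy member the lower at B3LYP-D3(BJ)/def2-SVP as at ωB97M-V/def2-TZVP.

How often such an estimate holds was counted on some computed cases of the class; for further cases it may hold less often.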